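One starting molecule, two ways out of it: `[O:9]=[N+:10]([O-:2])[C:11]1([CH:5]2CCC2)CC[CH2:6]1`. What has to be known before anything else is what this structure holds. It consists of two four-membered rings joined by a single bond, and one of the two carbons of that joint also carries a nitro group. Call that carbon C11; its nitrogen is N10, and O2 is the nitro oxygen drawn with the negative charge.

What can leave? As drawn, N10 departs from C11 while O2 picks up a hydrogen from a carbon next to C11. That carbon has two kinds of candidate, and here the paths part. One candidate is C5, the methine carbon of the other ring, which bears H5: `C1C[C:11]([N+:10](=[O:9])[O-:2])([CH:5]2CCC2)C1>>[O:9]=[N:10][OH:2].C1C[C:11](=[C:5]2CCC2)C1`. On this path H5-O2 forms, H5-C5 breaks, C11-N10 breaks, and C5-C11 rises to a double bond. That double bond joins the two rings, in `C1C[C:11](=[C:5]2CCC2)C1`. The other candidate is C6, a methylene carbon in the ring that holds C11, and it gives up H6: `C1CC([C:11]2([N+:10](=[O:9])[O-:2])CC[CH2:6]2)C1>>[O:9]=[N:10][OH:2].C1CC([C:11]2=[CH:6]CC2)C1`. Here H6-O2 forms, H6-C6 breaks, C11-N10 breaks, and C6-C11 rises to a double bond inside that ring, in `C1=C(C2CCC2)CC1`. Each path also gives `O=NO`.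

As drawn, each path forms one bond and breaks two. The nitrogen side of the story is shared, and the whole dispute sits on the carbon that loses its hydrogen. Three questions stay open. What does each saddle point look like? How high does each stand? Can the calculation separate the two at all?

Talk of how far a bond has come needs a yardstick, and by bond order is meant the Wiberg bond order in the IAO basis, at B3LYP-D3(BJ)/def2-SVP.

Geometry comes before any height, and three distances per path are needed: carbon to hydrogen, hydrogen to oxygen, and carbon to nitrogen. The saddle point of the methine hydrogen path has lengths of 1.32 Å for H5-O2 and 1.30 Å for H5-C5 and 2.35 Å for C11-N10 at the transition state of the methine hydrogen path. Turning to the methylene hydrogen path, its saddle point has lengths of 1.28 Å for H6-O2 and 1.35 Å for H6-C6 and 2.31 Å for C11-N10 at the transition state of the methylene hydrogen path.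

Now the heights, and a height means nothing until its terms are fixed: unless the sentence names something else, read every energy as electronic energy at ωB97M-V/def2-TZVP on geometries from B3LYP-D3(BJ)/def2-SVP in the gas phase and every barrier as measured from the reactant at its lowest located minimum. How high does each saddle point stand above the molecule they share? The barrier in electronic energy above the reactant at its lowest located minimum at ωB97M-V/def2-TZVP//B3LYP-D3(BJ)/def2-SVP in the gas phase on the methine hydrogen path, 48.9 kcal/mol, and that on the methylene hydrogen path, 49.5 kcal/mol, are about the same. How wide is the gap between them? The barrier in electronic energy above the reactant at its lowest located minimum at ωB97M-V/def2-TZVP//B3LYP-D3(BJ)/def2-SVP in the gas phase of the methylene hydrogen path and that of the methine hydrogen path lie 0.6 kcal/mol apart, which counts as about the same. Does a gap of that size name one path? The methine hydrogen path and the methylene hydrogen path lie too close to name a winner.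

The structures of the two saddle points can still be compared, one question at a time. Where on the way do they stand? The transition state is late in both paths. What of the overall progress of the bonds? The two paths are about the same in the mean share of their change in bond order that the three forming and breaking bonds have made and the synchronicity, all at the transition state. That leaves the details. What of the one bond that carries the same label on both paths? C11-N10 at the transition state of the methylene hydrogen path, 2.31 Å, is shorter than that bond at the transition state of the methine hydrogen path, 2.35 Å. On the methine hydrogen path, how does the departure of nitrogen stand against the transfer of the hydrogen? At the transition state of the methine hydrogen path, H5-O2 is less advanced than C11-N10, and C11-N10 is further along than H5-C5 at the transition state of the methine hydrogen path. On the methylene hydrogen path, where does the hydrogen stand between its old partner and its new one? At the transition state of the methylene hydrogen path, H6-C6 and H6-O2 are about equally far along.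

And the two product sides, each counted as separate molecules? The reaction energy in electronic energy between the separate, relaxed molecules of the two sides at ωB97M-V/def2-TZVP//B3LYP-D3(BJ)/def2-SVP in the gas phase on the methine hydrogen path, 24.9 kcal/mol, is lower than that on the methylene hydrogen path, 27.0 kcal/mol. One check remains, on the energies of the geometry calculation itself: the barrier in electronic energy above the reactant at its lowest located minimum at B3LYP-D3(BJ)/def2-SVP in the gas phase on the methylene hydrogen path, 46.9 kcal/mol, is higher than that on the methine hydrogen path, 45.6 kcal/mol.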